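`Fc1ccccc1[C:8]#[N+:7][S-:5].CS[CH:6]=[CH2:3]`

Notes on the swap at C8. Two reactions, one alkene partner, one changed group. In `Fc1ccccc1[C:8]#[N+:7][S-:5]` the carbon C8 of the chain C8, N7, S5 carries a 2-fluorophenyl ring, with the fluorine on the ring carbon next to the one bonded to C8. In `N#CC[C:8]#[N+:7][S-:5]` the same carbon carries a cyanomethyl group, with the cyano group one saturated carbon away from C8. The partner in both is `[CH2:3]=[CH:6]SC`, with a methylthio group on C6 and a methylene end at C3. The whole step, drawn for the 2-fluorophenyl member: `Fc1ccccc1[C:8]#[N+:7][S-:5].CS[CH:6]=[CH2:3]>>CS[C@H:6]1[S:5][N:7]=[C:8](c2ccccc2F)[CH2:3]1`. C8-C3 forms, S5-C6 forms, C8-N7 drops from a triple to a double bond, and C3-C6 drops to a single bond. The changed group sits directly on an atom that gains a bond. Each product, `CS[C@@H]1CC(c2ccccc2F)=NS1` and `CS[C@H]1CC(CC#N)=NS1`, has a five-membered ring.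

What should the swap do? The forecaster reasoned that with an electron-rich alkene the barrier would depend mainly on how readily the nitrile sulfide unit would accept electron density. It reasoned that the cyano group would pull density from that unit through the saturated carbon and would lower its accepting orbital. The forecaster thought that the 2-fluorophenyl ring would conjugate with the carbon-nitrogen triple bond and would make the starting molecule comfortable. It expected some of that conjugation to be lost on bending at C8 in the transition state. The forecaster concluded that the cyanomethyl member would have the lower barrier by a stated gap.

The level is ωB97M-V/def2-TZVP//B3LYP-D3(BJ)/def2-SVP in the gas phase and the energies are given in electronic energy, unless something else is named; a barrier is counted from the separated molecules. The blind forecast that the cyanomethyl member would have the lower barrier holds: the barrier in electronic energy above the separated molecules at ωB97M-V/def2-TZVP//B3LYP-D3(BJ)/def2-SVP in the gas phase for the 2-fluorophenyl member, 10.8 kcal/mol, is higher than that for the cyanomethyl member, 4.5 kcal/mol. On the size of the gap, the blind forecast of 2.0 kcal/mol for the gap by which the cyanomethyl member would lie below the other, both barriers taken in electronic energy above the separated molecules at ωB97M-V/def2-TZVP//B3LYP-D3(BJ)/def2-SVP in the gas phase, came out 4.3 kcal/mol too small. Written as the effect of the swap at C8, the barrier in electronic energy above the separated molecules at ωB97M-V/def2-TZVP//B3LYP-D3(BJ)/def2-SVP in the gas phase of the cyanomethyl member lies 6.3 kcal/mol below that of the 2-fluorophenyl member.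

Next, the transition states, one bond at a time: C8-C3 at the carbon holding the group, then S5-C6 at the sulfur end. Also worth asking: how evenly do the two new bonds grow? Bond orders are Wiberg bond orders in the IAO basis, at B3LYP-D3(BJ)/def2-SVP. The two members are about the same in the mean share of their change in bond order that the two forming bonds have made, the share of its change in bond order that C8-C3 has made, the share of its change in bond order that S5-C6 has made and the synchronicity, all at the transition state. As for position on the path, the transition state is early in both members.

At the product end of the step, the reaction energy in electronic energy between the separate, relaxed molecules of the two sides at ωB97M-V/def2-TZVP//B3LYP-D3(BJ)/def2-SVP in the gas phase for the 2-fluorophenyl member, -52.2 kcal/mol, is higher than that for the cyanomethyl member, -60.7 kcal/mol. Finally, for a second look at the pair of barriers, the barrier in electronic energy above the separated molecules at B3LYP-D3(BJ)/def2-SVP in the gas phase for the 2-fluorophenyl member, 4.5 kcal/mol, is higher than that for the cyanomethyl member, -1.6 kcal/mol.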